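`FC(F)(F)c1ccc([N:8]=[N+:9]=[N-:5])cc1.FC(F)(F)OC[C:7]#[CH:2]`

On the left of the drawing, the azide hangs on a benzene ring through N8, and that ring carries a trifluoromethyl group para to the azide. N9 stands in the middle of the azide and N5 at its free end. In the alkyne partner, C2 carries only a hydrogen, while C7 carries a methylene group that leads through an oxygen to a second trifluoromethyl group. The reaction as drawn is `FC(F)(F)c1ccc([N:8]=[N+:9]=[N-:5])cc1.FC(F)(F)OC[C:7]#[CH:2]>>FC(F)(F)OC[c:7]1[n:5][n:9][n:8](-c2ccc(C(F)(F)F)cc2)[cH:2]1`. The step drawn here, read from left to right, is a 1,3-dipolar cycloaddition of an azide to an alkyne. Two new bonds form, N8-C2 and N5-C7. The product holds a five-membered ring of three nitrogens and two carbons.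

The forecaster reasoned that the trifluoromethyl group on the benzene ring would withdraw electron density from the azide. The forecaster judged that the group on the alkyne would hardly perturb that partner. Neither partner would then be strongly activated. It reasoned that the cost of bending the straight azide and the straight alkyne toward the ring shape would mainly drive the barrier. It also expected the azide to give up part of its conjugation with the benzene ring, which would put the barrier slightly above an aliphatic case. The forecaster reasoned that two pi bonds would be traded for two new sigma bonds and that an aromatic ring would form. It expected a negative reaction energy that the substituents would change little.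

Now for the calculation. Here the level is ωB97M-V/def2-TZVP//B3LYP-D3(BJ)/def2-SVP in the gas phase, energies are told in electronic energy and a barrier is measured from the separated molecules, save where something else is named. On that footing, the saddle point sits at a barrier of 18.2 kcal/mol in electronic energy above the separated molecules at ωB97M-V/def2-TZVP//B3LYP-D3(BJ)/def2-SVP in the gas phase. The blind forecast of 25.0 kcal/mol for the barrier in electronic energy above the separated molecules at ωB97M-V/def2-TZVP//B3LYP-D3(BJ)/def2-SVP in the gas phase turned out 6.8 kcal/mol too high.

With zero-point energy counted in, the next figure is a barrier of 18.7 kcal/mol in electronic energy with zero-point energy above the separated molecules at ωB97M-V/def2-TZVP//B3LYP-D3(BJ)/def2-SVP in the gas phase. Enthalpy comes next, with a barrier of 18.5 kcal/mol in enthalpy above the separated molecules at ωB97M-V/def2-TZVP//B3LYP-D3(BJ)/def2-SVP in the gas phase. The step to free energy brings a barrier of 30.6 kcal/mol in free energy (harmonic, 1 atm) above the separated molecules at ωB97M-V/def2-TZVP//B3LYP-D3(BJ)/def2-SVP in the gas phase. The treatment of low modes after Grimme gives each vibration an entropy between that of a harmonic oscillator and that of a free rotor, closer to the rotor the softer the vibration, while zero-point energy and enthalpy stay harmonic. That treatment yields a barrier of 32.5 kcal/mol in free energy (low modes after Grimme, 1 atm) above the separated molecules at ωB97M-V/def2-TZVP//B3LYP-D3(BJ)/def2-SVP in the gas phase. A change of standard state gives a barrier of 28.7 kcal/mol in free energy (harmonic, 1 M) above the separated molecules at ωB97M-V/def2-TZVP//B3LYP-D3(BJ)/def2-SVP in the gas phase. With low modes after Grimme, that standard state comes with a barrier of 30.6 kcal/mol in free energy (low modes after Grimme, 1 M) above the separated molecules at ωB97M-V/def2-TZVP//B3LYP-D3(BJ)/def2-SVP in the gas phase.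

The step ends with a -68.8 kcal/mol reaction energy in electronic energy between the minima at the two ends of the path at ωB97M-V/def2-TZVP//B3LYP-D3(BJ)/def2-SVP in the gas phase. It also shows a -65.9 kcal/mol reaction energy in electronic energy between the minima at the two ends of the path at B3LYP-D3(BJ)/def2-SVP in the gas phase. The calculation adds a -73.7 kcal/mol reaction energy in electronic energy between the separate, relaxed molecules of the two sides at ωB97M-V/def2-TZVP//B3LYP-D3(BJ)/def2-SVP in the gas phase. The blind forecast of -60.0 kcal/mol for the reaction energy in electronic energy between the separate, relaxed molecules of the two sides at ωB97M-V/def2-TZVP//B3LYP-D3(BJ)/def2-SVP in the gas phase turned out 13.7 kcal/mol too high.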